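On the board we have two molecules: an enamine, a propenyl chain whose double bond carries an amino group at one end and a methyl group at the other, and a small chain of two doubly bonded nitrogens ending in a hydroxyl group. Here is the reaction with its labels: `C/[CH:2]=[CH:5]\N.[H]/[N:1]=[N:4]\[OH:7]>>[H]/[N:1]=[N+:4](\[O-:7])[C@@H:5](N)[CH2:2]C`. C5-N4 forms, C2-H7 forms, and O7-H7 breaks. In the calculation the reactant end of the path is one complex in which the two partners lie side by side.

Reactant end of the path, transition state, product end: in that order, the Wiberg orders (IAO basis, at B3LYP-D3(BJ)/def2-SVP) of the bonds that change: C5-N4 0.00, 0.13, 0.80; C2-H7 0.06, 0.53, 0.94; O7-H7 0.77, 0.33, 0.00; O7-N4 1.06, 1.25, 1.40; N4-N1 1.95, 1.78, 1.58; C5-C2 1.72, 1.27, 0.99.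

O7-H7 is the hydroxyl bond of the nitrogen chain, and C5-N4 joins the carbon that bears the amino group to the nitrogen that bears the oxygen; at the transition state O7-H7, which breaks, has gone through 57% of its change in bond order, the most among the bonds that form or break, and C5-N4, which forms, through 17%, the least. A synchronicity of 1 would mean that the bonds that form or break (C5-N4, C2-H7 and O7-H7) have all gone through the same share of their change in bond order at the transition state; it is 0.69, and the bonds that only change their order are not counted in it. O7-H7 makes up 56% of the stretching of the three forming and breaking bonds in the transition state's imaginary mode (724i cm-1): the largest share.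

The IAO charges on the named atoms, at B3LYP-D3(BJ)/def2-SVP, in e, again at the reactant end of the path, the transition state and the product end: N4 0.07, 0.09, 0.38; C5 -0.02, 0.11, 0.08; C2 -0.25, -0.30, -0.24; H7 0.35, 0.26, 0.15; O7 -0.42, -0.44, -0.46; N1 -0.27, -0.37, -0.43.

C5 is the alkene carbon next to the amino nitrogen, and in the product it is the stereocentre holding the amino group, the ethyl group and N4. By the computed charges, the largest shift toward positive charge among the named atoms on the way to the transition state is C5's: 0.13 e. Two of the changing bonds end at this carbon, the alkene bond C5-C2 and the new bond to N4. Added up over the changing bonds that end at one atom, the Wiberg orders at the reactant end of the path, at the transition state and at the product end come to: C5 (C5-N4 and C5-C2): 1.72, 1.40, 1.79, lowest at the transition state.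

For H7 passing from the hydroxyl oxygen to the methyl-bearing carbon C2 while C5 bonds to N4, we get a 16.4 kcal/mol barrier in electronic energy above the separated molecules at ωB97M-V/def2-TZVP//B3LYP-D3(BJ)/def2-SVP in the gas phase.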